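`FC(F)(c1c(Sc2cc3OCCOc3cc2)ccc(c1)-c1ccn[c:3]([cH:8]1)[N:2]1[CH2:5][CH2:4][N:1](C=O)[CH2:6][CH2:7]1)F`

The part that moves is the piperazine ring C6-C7-N2-C5-C4-N1, shown here in the whole molecule: `FC(F)(c1c(Sc2cc3OCCOc3cc2)ccc(c1)-c1ccn[c:3]([cH:8]1)[N:2]1[CH2:5][CH2:4][N:1](C=O)[CH2:6][CH2:7]1)F`. Its two nitrogens, N1 and N2, face each other across the ring, and the four carbons between them are plain methylene groups, C4-C5 along one edge and C6-C7 along the other. N1 carries a formyl group. N2 is bonded to C3 of a pyridine ring, and C8 sits beside C3 in that ring. Farther out, the pyridine holds a benzene ring with a trifluoromethyl group and a sulfur bridge to a benzodioxane unit, and that whole arm stays away from the ring atoms in motion. Behind structures and energies stands OrbMol v2 (a neural network potential). Now my questions from the drawing. What shape does the ring reach at the end of the step? How strongly is it puckered at the top, compared with both ends? Does N2 stay flat about N2-C3 on the way up? What does the climb cost, and where does the end sit against the start? What does the way back cost? The motion is a piperazine ring moving out of its chair. From the chair the ring moves to a boat-like form. At the top the total pucker of the ring comes to 0.55 Å; it is 0.53 Å in the chair and 0.71 Å in the boat-like form. At the top the departure from flat about N2-C3 comes to about 5°. The potential was fitted to ωB97M-V/def2-TZVPD. Energies come next in my notes. The zero is the first minimum, in gas-phase electronic energy, unless noted. The path crosses a saddle point 6.4 kcal/mol above the start in electronic energy and carries 6.8 kcal/mol as the free energy of activation at 298 K (low modes after Grimme). The barrier belongs to one starting conformer. The end lies 3.0 kcal/mol above the start in electronic energy. In free energy at 298 K, end minus start is 2.8 kcal/mol. The boat-like form faces a return barrier of 3.4 kcal/mol in electronic energy. The step stops before the opposite chair, which was left out.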